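`C/[N:4]=[CH:6]/[C:2](Oc1ccccc1)=[C:1](/C)[CH3:7]`

The drawing places a methyl group on N4, a phenoxy group on C2 and a methyl group on C1, and C1 also bears the methyl carbon C7, which holds H7: `C/[N:4]=[CH:6]/[C:2](Oc1ccccc1)=[C:1](/C)[CH3:7]>>C[NH:4]/[CH:6]=[C:2](/Oc1ccccc1)[C:1](C)=[CH2:7]`. The step drawn here, read from left to right, is a [1,5] sigmatropic shift of hydrogen from a methyl group, cis to the imine carbon and facing the lone pair of nitrogen, to the nitrogen of a 1-azadiene, giving a dienamine. The atoms N4, C6, C2, C1 and C7 form a chain of five, with N4 at one end and C7 at the other. On the left stands the reactant `C/N=C/C(Oc1ccccc1)=C(C)C`, a single molecule. On the right stands the dienamine `[CH2:7]=[C:1](C)/[C:2](=[CH:6]\[NH:4]C)Oc1ccccc1`, also a single molecule and an isomer of the reactant. The new bond on the product side is H7-N4, and the bond that is gone is H7-C7. N4 carries no hydrogen on the left and the former H7 on the right. C6-N4 drops to a single bond and C1-C2 drops to a single bond. C2-C6 rises to a double bond, and C7-C1 rises to a double bond. C7 is a methyl carbon on the left and a methylene end on the right. The class is one in which one molecule becomes another; each reaction energy is the difference between the reactant and the product, each at its lowest located minimum: what the product side has, less what the reactant side has; geometries, harmonic frequencies and energies are all computed at B3LYP-D3(BJ)/def2-SVP in the gas phase. For this step the calculation gives a reaction energy of 4.7 kcal/mol in electronic energy and of 5.7 kcal/mol with zero-point energy: its correction is +1.0 kcal/mol. Every vibration keeps some energy even at absolute zero, its zero-point energy; as many molecules leave as entered, and what changes is how stiff the vibrations are. Over 14,077 computed steps of every class in which one molecule becomes another (up to 26 non-hydrogen atoms), 0.0 kcal/mol is the median correction, and from -0.9 kcal/mol to +1.8 kcal/mol lie four in five; so a step of no known class is estimated by its electronic reaction energy unchanged, with 1.8 kcal/mol as the margin. For the 71 steps counted in this class alone the correction has a median of +0.9 kcal/mol and spans +0.8 kcal/mol to +1.2 kcal/mol in four cases of five; this step's own correction lies inside that range. With the class known, add 0.9 kcal/mol to a further step's electronic reaction energy to get the one with zero-point energy, with a margin of 0.3 kcal/mol (how far that range reaches from its median); both margins are on the correction between the two kinds of energy, neither on the level's own error. Worked on this step, the rule by the count of molecules keeps 4.7 kcal/mol; computed: 5.7 kcal/mol; 1.0 kcal/mol apart, inside the count's margin of 1.8 kcal/mol. The class's rule on this step: 4.7 kcal/mol plus 0.9 kcal/mol gives 5.6 kcal/mol, 0.1 kcal/mol from the computed 5.7 kcal/mol, inside the class's margin of 0.3 kcal/mol; of the two the class's rule lands nearer.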